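I begin with the drawing the forecaster saw: `C[S@@:4](=[O:7])[C:5]1(C=O)CCCCC[CH2:2]1>>C[S:4][OH:7].O=C[C:5]1=[CH:2]CCCCC1`.

As drawn, from left to right, this step is a sulfoxide syn elimination.

The forecaster pictured O7 reaching over to H2 on the neighbouring ring carbon. Now I read the drawing atom by atom. The ring has seven members. C5 is a ring carbon, and it carries a formyl group and the sulfur S4. S4 carries a methyl group and O7. C2 is the ring neighbour of C5, and it carries H2. On the right stand `C[S:4][OH:7]` and `O=C[C:5]1=[CH:2]CCCCC1`. I commit to the bookkeeping. H2-O7 forms. H2-C2 breaks. C5-S4 breaks. C2-C5 rises to a double bond, and S4-O7 drops to a single bond.

Next I follow the forecaster toward a barrier. The forecaster reasoned that the aldehyde on C5 should weaken C5-S4. It thought the new double bond would already share some conjugation with the aldehyde at the transition state. The forecaster judged the seven-membered ring flexible enough for the arrangement that the transition state would need. The forecaster expected a barrier eased by these features.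

Then I follow it toward the lengths. The forecaster pictured H2 shared about equally between C2 and O7. It expected H2-C2 to be clearly stretched. It expected H2-O7 to stay stretched beyond its length in the product. The forecaster reasoned that C5-S4 would be only partly broken. The transition state should then sit in the middle of the path.

Now I go to the calculation, one item at a time. The saddle point comes with a single imaginary frequency of 429i cm-1, and the path runs in one stage. Its shape is s-cis: the oxygen of the carbonyl group on C5 stands on the same side of its bond to C5 as the forming double bond C2-C5. The computed structure has an angle H2-C2-C5-S4 of -7° at the transition state.

I take the carbon side of the hydrogen next. The reactant has H2-C2 measuring 1.10 Å at the reactant end of the path, and the saddle point has H2-C2 measuring 1.22 Å at the transition state. The forecast of 1.34 Å for H2-C2 turned out 0.12 Å too long.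

Now the oxygen side. The optimised product has H2-O7 measuring 0.98 Å at the product end of the path, and the saddle point has H2-O7 measuring 1.44 Å at the transition state. The forecast of 1.30 Å for H2-O7 turned out 0.14 Å too short.

Sulfur is the third partner. The reactant has C5-S4 measuring 1.95 Å at the reactant end of the path, and the saddle point has C5-S4 measuring 2.60 Å at the transition state.

What moves in the imaginary mode? H2-O7 makes up 72% of the stretching of the three forming and breaking bonds in the imaginary mode. On the carbon side, H2-C2 makes up 24% of the stretching of the three forming and breaking bonds in the imaginary mode. For the sulfur end, C5-S4 makes up 4% of the stretching of the three forming and breaking bonds in the imaginary mode.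

I turn from lengths to electrons. The charges are IAO charges and the bond orders are of Wiberg's kind, in the IAO basis, at B3LYP-D3(BJ)/def2-SVP. At the saddle point I count a bond order of 0.60 for H2-C2 at the transition state, a bond order of 0.28 for H2-O7 and a bond order of 0.28 for C5-S4. The ring bond between the two carbons shows a bond order of 1.25 for C2-C5.

Charges come in pairs, so I read each atom at both points. Sulfur carries 1.00 e on S4 at the reactant end of the path, and then 0.66 e on S4 at the transition state. Oxygen carries -0.85 e on O7 at the reactant end of the path, and then -0.69 e on O7 at the transition state. The migrating hydrogen carries 0.13 e on H2 at the reactant end of the path, and then 0.21 e on H2 at the transition state.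

How far has each bond come? On the carbon side, H2-C2 has covered 38% of the way to its product bond order. On the oxygen side, H2-O7 has covered 34% of the way to its product bond order. Along the path H2-C2 and H2-O7 change together. For the sulfur end, C5-S4 has covered 63% of the way to its product bond order at the transition state. Over the whole set, the three forming and breaking bonds have made 45% of their change in bond order on average. The calculation assigns a synchronicity of 0.80 at the transition state. The blind forecast that the transition state would be central holds: this is a central transition state.

One thing remains: how high is the climb? Energies are given in electronic energy with zero-point energy at ωB97M-V/def2-TZVP//B3LYP-D3(BJ)/def2-SVP in the gas phase and a barrier is counted from the minimum at the reactant end of the path, unless something else is named. The balance of the step is a reaction energy of 0.3 kcal/mol between the minima at the two ends of the path, in electronic energy with zero-point energy at ωB97M-V/def2-TZVP//B3LYP-D3(BJ)/def2-SVP in the gas phase. Now the climb itself: on the geometries optimised at B3LYP-D3(BJ)/def2-SVP, the saddle point's and those of the minima on both sides, the barrier in electronic energy with zero-point energy above the minimum at the reactant end of the path in the gas phase comes to 10.3 kcal/mol at B3LYP-D3(BJ)/def2-SVP, 12.7 kcal/mol at B3LYP-D3(BJ)/6-31G(d), 17.6 kcal/mol at ωB97X-D/def2-SVP, 23.5 kcal/mol at ωB97X-D/def2-TZVP and 24.8 kcal/mol at ωB97M-V/def2-TZVP. The blind forecast of 25.0 kcal/mol for the barrier in electronic energy with zero-point energy above the minimum at the reactant end of the path at ωB97M-V/def2-TZVP//B3LYP-D3(BJ)/def2-SVP in the gas phase turned out 0.2 kcal/mol too high, which counts as a hit.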